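Look at what hangs on each reacting carbon in `C[Si](C)(C)[C:1]([CH:9]=[CH2:5])=[CH2:7].N#C[C:4]#[CH:3]>>C[Si](C)(C)[C:1]1=[CH:9][CH2:5][CH:3]=[C:4](C#N)[CH2:7]1`. C1 carries the trimethylsilyl group, and it sits inside the four-carbon chain C5, C9, C1, C7. The two ends of that chain, C5 and C7, are bare methylene ends. On the other molecule, C4 carries the cyano group and C3 carries a hydrogen. So the trimethylsilyl group stands next to C7, the cyano group stands on the carbon that C7 bonds to, and C5 meets C3.

Reading the drawing, two new bonds form: C5-C3 and C7-C4. C5-C9 drops to a single bond, and so does C1-C7. C9-C1 rises to a double bond. C3-C4 is drawn triple on the left and double on the right. The product holds a ring of six carbons, with C7 between the carbon that bears the trimethylsilyl group and the carbon that bears the cyano group.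

As drawn, from left to right, this step is a Diels-Alder reaction with an alkyne as the dienophile.

At the saddle point the reacting atoms form a ring of six atoms. That saddle point and the minima on both sides were optimised at B3LYP-D3(BJ)/def2-SVP, and every other level here is a single point on those geometries.

When I read a barrier, I want its level beside it. How high is this one at the level where the geometry was found? What do the other levels give on the same structures? And how far does each stand from that first number?

Here the level is B3LYP-D3(BJ)/def2-SVP in the gas phase, energies are told in electronic energy and a barrier is measured from the separated molecules, save where something else is named. For this step the calculation finds a barrier that comes to 11.5 kcal/mol above the separated molecules, in electronic energy at B3LYP-D3(BJ)/def2-SVP in the gas phase. The first single point yields a barrier that comes to 14.8 kcal/mol above the separated molecules, in electronic energy at M06-2X/6-31G(d)//B3LYP-D3(BJ)/def2-SVP in the gas phase. A second single point returns a barrier that comes to 17.5 kcal/mol above the separated molecules, in electronic energy at M06-2X/def2-TZVP//B3LYP-D3(BJ)/def2-SVP in the gas phase. The third delivers a barrier that comes to 15.8 kcal/mol above the separated molecules, in electronic energy at ωB97X-D/def2-SVP//B3LYP-D3(BJ)/def2-SVP in the gas phase.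

What about the far end of the step, the product set against the two starting molecules? The level of the geometry has a reaction energy that comes to -70.1 kcal/mol between the separate, relaxed molecules of the two sides, in electronic energy at B3LYP-D3(BJ)/def2-SVP in the gas phase. The first single point yields a reaction energy that comes to -73.1 kcal/mol between the separate, relaxed molecules of the two sides, in electronic energy at M06-2X/6-31G(d)//B3LYP-D3(BJ)/def2-SVP in the gas phase. The second returns a reaction energy that comes to -67.2 kcal/mol between the separate, relaxed molecules of the two sides, in electronic energy at M06-2X/def2-TZVP//B3LYP-D3(BJ)/def2-SVP in the gas phase. The third delivers a reaction energy that comes to -77.3 kcal/mol between the separate, relaxed molecules of the two sides, in electronic energy at ωB97X-D/def2-SVP//B3LYP-D3(BJ)/def2-SVP in the gas phase.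

Back to the barrier, and to the gap between each single point and the geometry's own level, taken in the same order. In electronic energy in the gas phase, the change from B3LYP-D3(BJ)/def2-SVP to M06-2X/6-31G(d)//B3LYP-D3(BJ)/def2-SVP raises the barrier, counted from the separated molecules, by 3.3 kcal/mol. Next, in electronic energy in the gas phase, the change from B3LYP-D3(BJ)/def2-SVP to M06-2X/def2-TZVP//B3LYP-D3(BJ)/def2-SVP raises the barrier, counted from the separated molecules, by 6.0 kcal/mol. And for the third single point, in electronic energy in the gas phase, the change from B3LYP-D3(BJ)/def2-SVP to ωB97X-D/def2-SVP//B3LYP-D3(BJ)/def2-SVP raises the barrier, counted from the separated molecules, by 4.3 kcal/mol.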